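Drawn as `C1[C@@H](C(C(O[C@@H]2C=C([C@@H]3C[C@H]([C:8](=[CH2:3])C(=O)O)CC[C@@]3(C)[C@H]2O)C)=O)=C)CC2=C(C)C(C[C@H]2[C@H](C1)C)=O.C1C[CH:6]CCC1>>C(O[C@@H]1C=C([C@@H]2C[C@@H](CC[C@@]2(C)[C@H]1O)[C:8](C(O)=O)[CH2:3][CH:6]1CCCCC1)C)(C([C@H]1CC2=C(C)C(=O)C[C@H]2[C@@H](C)CC1)=C)=O`, the step brings together three reacting carbons: C8 bears a carboxylic acid group and a ring carbon, C3 carries two hydrogens, and C6 is the radical carbon of the cyclohexyl radical, flanked by two ring carbons and bearing one hydrogen. As drawn, the step is an addition of a carbon radical to the methylene carbon of an alkene that bears a carbonyl group. C3-C6 forms and C3-C8 turns into a single bond, which leaves the unpaired electron on C8 in the product.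

The forecaster reasoned that the cyclohexyl radical would be nucleophilic and the alkene electron-poor. It expected donation from the radical into the pi-star orbital of the alkene to lower the barrier. The forecaster expected the unsubstituted methylene carbon C3 to be open to attack. Delocalisation onto the carbonyl should stabilise the new radical on C8. The forecaster argued that such a strongly exothermic addition should have an early transition state with a long forming C3-C6 bond. Twisting of the acid group out of conjugation should raise the barrier slightly. The forecaster also thought that contacts between the partners would be partly lost at the transition state, and that this loss would add to the barrier.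

The reactant alkene shows C3-C8 measuring 1.33 Å at the path's start. The optimised saddle point shows C3-C6 measuring 2.32 Å at the saddle beside C3-C8 measuring 1.36 Å in the transition state. The guess of 2.31 Å for C3-C6 proved 0.01 Å too short.

Turning to the climb, values are gas-phase electronic energy, measured from the partners' complex. Both energies and geometries were obtained with OrbMol v2, a neural network potential. The computation finds a barrier of 4.0 kcal/mol. The blind forecast of 6.5 kcal/mol for the barrier turned out 2.5 kcal/mol too high. For the step as a whole, the computed figure is a -30.1 kcal/mol reaction energy from one end of the path to the other. The optimised product has C3-C6 measuring 1.55 Å at the product end of the path and C3-C8 measuring 1.49 Å at the path's product end. The barrier starts from one arrangement and conformer of the partners, and a lower one is not ruled out. The potential mimics ωB97M-V in def2-TZVPD.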